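The 4-methylphenyl member is `Cc1ccc([C:3](=[O:5])[SiH3:9])cc1>>Cc1ccc([C:3][O:5][SiH3:9])cc1`, and the tert-butyl member is `CC(C)(C)[C:3](=[O:5])[SiH3:9]>>CC(C)(C)[C:3][O:5][SiH3:9]`. Taken from left to right as drawn, the one reaction is a 1,2-shift of silicon from carbon to oxygen in an acylsilane and so is the other.

The single change between the two members is the group on C3: a 4-methylphenyl group in the 4-methylphenyl member, a tert-butyl group in the tert-butyl member. On the left-hand side of each reaction stands one molecule in which C3 has three neighbours: that group, O5 through a double bond, and Si9. On the right-hand side stands one molecule with the same atoms, in which C3 has two neighbours, that group and O5. The right-hand side has a bond that the left-hand side lacks: Si9-O5 forms. Si9-C3 breaks and is gone on the right-hand side. C3-O5 drops to a single bond. In both members the changed group is attached directly to C3, an atom whose bonds change, on each side of the reaction. Seen from the group, O5 and Si9 both lie one atom off on the left-hand side; on the right-hand side O5 lies one atom off and Si9 two.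

The reaction energies compared come from the single level B3LYP-D3(BJ)/def2-SVP, for the gas phase; lower means more negative or less positive, and a lower member is named only where the two differ by more than 1.0 kcal/mol; the same structures, optimised at B3LYP-D3(BJ)/def2-SVP, are used for both kinds of energy, and the harmonic frequencies come from that level; one definition serves both members: right-hand side less left-hand side, taken between the reactant and the product, each at its lowest located minimum; the conditions behind a free energy are an ideal gas at 1 atm for each molecule, and 298.15 K. Taken in electronic energy, the reaction energy is 32.7 kcal/mol in the 4-methylphenyl member's case and 35.9 kcal/mol in the tert-butyl member's; the difference comes to 3.2 kcal/mol, and the lower value belongs to the 4-methylphenyl member. The reaction energies in free energy are 32.9 kcal/mol (the 4-methylphenyl member) and 35.1 kcal/mol (the tert-butyl member): a difference of 2.2 kcal/mol, and the 4-methylphenyl member lies lower. The difference, the tert-butyl member's reaction energy less the 4-methylphenyl member's, is what a formal exchange would cost or give: the tert-butyl member's reaction forwards together with the 4-methylphenyl member's backwards. From electronic energy to free energy, +0.2 kcal/mol is the shift of the 4-methylphenyl member's reaction energy and -0.8 kcal/mol that of the tert-butyl member's; that takes the difference from +3.2 kcal/mol to +2.2 kcal/mol: a change of 1.0 kcal/mol. For this class the count runs over 98 pairs, which draw on 80 reactions: the median shift of a reaction energy is 0.8 kcal/mol in size, the median change of a difference 0.4 kcal/mol; eight in ten differences change by 0.6 kcal/mol or less; ranking is possible in electronic energy for 47 pairs: in free energy the ranking comes out the same in 41, opposite in none, too close to call in 6; this pair was itself counted. For a pair of the class that was not counted, take the difference in free energy to be its value in electronic energy: within 0.6 kcal/mol of that value eight times out of ten; the ranking is kept in 41 of 47 ranked pairs; for a single reaction energy the median shift is 0.8 kcal/mol, two times the difference's 0.4 kcal/mol or more; the 0.6 kcal/mol reflects how the differences scatter, not how accurate the harmonic treatment is. Held against that rule, this pair's difference changes by 1.0 kcal/mol, outside the rule's 0.6 kcal/mol; in electronic energy as in free energy, the lower reaction energy belongs to the 4-methylphenyl member.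

How often such an estimate holds was counted on some computed cases of the class; for further cases it may hold less often.

With the geometries unchanged, a better level, ωB97M-V/def2-TZVP, gives electronic reaction energies of +26.0 kcal/mol for the 4-methylphenyl member and +28.9 kcal/mol for the tert-butyl member.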